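The reaction `CC(C)[C:6]1=[C:9](C(F)(F)F)[CH2:4][S:8](=O)(=O)[CH2:3]1>>CC(C)[C:6]([C:9](C(F)(F)F)=[CH2:4])=[CH2:3].O=[S:8]=O` has an isopropyl group on C6 and a trifluoromethyl group on C9, and these two carbons are joined by the ring double bond. C6 has the methylene carbon C3 as its other ring neighbour, and C9 has the methylene carbon C4. Both methylene carbons are bonded to the sulfur atom S8, which bears two doubly bonded oxygen atoms. The reactant is a five-membered cyclic sulfone, with four carbon atoms and one sulfur atom in its ring and one carbon-carbon double bond. The isopropyl group is attached through its central carbon, and the trifluoromethyl group through a carbon that bears three fluorine atoms, so neither alkene carbon of the ring carries a hydrogen. In the one step drawn, C3-S8 and C4-S8 break, and S8 departs with its two oxygen atoms as sulfur dioxide. In the same step, C6-C3 and C4-C9 each rise to a double bond, while C9-C6 drops to a single bond. The new organic product is an open-chain diene whose two methylene ends, C3 and C4, now bear no bond to sulfur. A card (a summary in numbers, counted over reactions of one class) of this reaction's class rests on 32 reactions that we have computed ourselves; each is, as drawn, a cheletropic loss of sulfur dioxide from a 3-sulfolene to a diene; they all start from a 3,4-disubstituted 3-sulfolene with a methoxy, methoxycarbonyl, phenyl or trifluoromethyl group on a double-bond carbon of the ring; their size: 14 to 20 non-hydrogen atoms in all. From one of the card's reactions to the next the group on the other double-bond carbon changes. All energies here are electronic, at ωB97M-V/def2-TZVP//B3LYP-D3(BJ)/def2-SVP in the gas phase, and a barrier is measured from the minimum at the reactant end of the path. The card's median barrier is 33.7 kcal/mol, and eight of ten of its barriers lie between 33.2 kcal/mol and 35.6 kcal/mol. How far the median of the others carries as an estimate, the members show: left out in turn and given it, they are missed by 1.3 kcal/mol on the mean; for 81% of them it lies within two kcal/mol. Without this reaction in the count the card's median, its estimate, is 33.6 kcal/mol. This reaction's calculated barrier is 35.4 kcal/mol. Against the card's middle eight tenths this barrier lies inside the span. The estimate is 1.8 kcal/mol too low; this miss is larger than the card's mean error, 1.3 kcal/mol. For the two breaking bonds the card keeps two counts: one of the shorter and one of the longer in each reaction; at the saddle point, for the shorter breaking bond (C3-S8 here) eight of ten of the card's reactions have 2.09 Å to 2.30 Å, the card estimates 2.23 Å, and the calculation gives 2.22 Å; for the longer breaking bond (C4-S8 here) eight of ten of the card's reactions have 2.35 Å to 2.45 Å, the card estimates 2.40 Å, and the calculation gives 2.43 Å.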